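`O=[N+]([O-])c1cccc([C:2]#[N+:9][O-:6])c1.FC(F)(F)[C:4]#[C:1]C(F)(F)F`

Two trifluoromethyl groups sit on the alkyne, one on C4 and one on C1, and the group that varies sits on C2, the carbon of the nitrile oxide. C2 carries a triple bond to N9, N9 carries O6, and no further group stands on N9 or O6. Drawn for the 3-nitrophenyl member, the reaction is `O=[N+]([O-])c1cccc([C:2]#[N+:9][O-:6])c1.FC(F)(F)[C:4]#[C:1]C(F)(F)F>>O=[N+]([O-])c1cccc(-[c:2]2[n:9][o:6][c:1](C(F)(F)F)[c:4]2C(F)(F)F)c1`.

Which bonds are made? Two bonds form, C2-C4 and O6-C1. They close a ring of five atoms: C2, N9, O6, C1 and C4. Every member shares these reacting atoms, and the two trifluoromethyl groups stay on the ring as substituents on C4 and C1.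

What differs between the members? Only the group on C2. The vinyl member, `C=C[C:2]#[N+:9][O-:6]`, has a carbon-carbon double bond joined directly to C2. The other three have a benzene ring on C2 and form one group as drawn: `[O-:6][N+:9]#[C:2]c1ccc(F)cc1`, `[O-:6][N+:9]#[C:2]c1ccccc1Cl` and `O=[N+]([O-])c1cccc([C:2]#[N+:9][O-:6])c1`. That ring is attached to C2 through one ring carbon. Counted from that carbon, the chlorine of the 2-chlorophenyl member sits one ring bond away, the nitro group of the 3-nitrophenyl member two ring bonds away, and the fluorine of the 4-fluorophenyl member three.

What might the group on C2 do to the barrier? The forecaster reasoned that the two trifluoromethyl groups would leave the alkyne strongly electron-poor. It argued that electron flow from the dipole into the alkyne would dominate the bond-forming interaction. A group that drains electrons from C2 or stabilises the dipole by conjugation should raise the barrier, and one that enriches C2 should lower it. The vinyl group was thought to be small and only weakly conjugating, so the vinyl member should have the lowest barrier. The 4-fluorophenyl member should sit above it, since aryl conjugation would stabilise the dipole somewhat. The 2-chlorophenyl member should sit above that, since its chlorine would withdraw electrons close to C2 and would point toward the trifluoromethyl group on C4 at a cost in energy. The 3-nitrophenyl member should have the highest barrier, since its group would withdraw electrons most strongly and C2 would be least willing to donate.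

How high are the four barriers? What follows is electronic energy at ωB97M-V/def2-TZVP on geometries from B3LYP-D3(BJ)/def2-SVP in the gas phase, with each barrier counted from the complex of the two partners, wherever nothing else is named. The blind forecast that the barriers would rise in the order the vinyl member, the 4-fluorophenyl member, the 2-chlorophenyl member and the 3-nitrophenyl member stays open: the calculation does not settle it: in rising order of the barrier in electronic energy above the complex of the two partners at ωB97M-V/def2-TZVP//B3LYP-D3(BJ)/def2-SVP in the gas phase: the 4-fluorophenyl member, 13.0 kcal/mol, and the 2-chlorophenyl member, 13.3 kcal/mol, and the 3-nitrophenyl member, 13.7 kcal/mol, and the vinyl member, 13.9 kcal/mol, about the same. The four values span a range of 0.9 kcal/mol between the lowest and the highest value of the barrier in electronic energy above the complex of the two partners at ωB97M-V/def2-TZVP//B3LYP-D3(BJ)/def2-SVP in the gas phase in the series. Next to it stands a range of 0.8 kcal/mol between the lowest and the highest value of the barrier in electronic energy above the complex of the two partners at B3LYP-D3(BJ)/def2-SVP in the gas phase in the series.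

What does the complete step come to? The ring-forming step carries a reaction energy for the 2-chlorophenyl member of -82.5 kcal/mol in electronic energy between the minima at the two ends of the path at ωB97M-V/def2-TZVP//B3LYP-D3(BJ)/def2-SVP in the gas phase. Beside it stands a reaction energy for the 4-fluorophenyl member of -83.4 kcal/mol in electronic energy between the minima at the two ends of the path at ωB97M-V/def2-TZVP//B3LYP-D3(BJ)/def2-SVP in the gas phase. Next comes a reaction energy for the 3-nitrophenyl member of -83.8 kcal/mol in electronic energy between the minima at the two ends of the path at ωB97M-V/def2-TZVP//B3LYP-D3(BJ)/def2-SVP in the gas phase. The calculation closes this list with a reaction energy for the vinyl member of -83.8 kcal/mol in electronic energy between the minima at the two ends of the path at ωB97M-V/def2-TZVP//B3LYP-D3(BJ)/def2-SVP in the gas phase.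

Where on the path does the saddle point stand? By bond order is meant the Wiberg bond order in the IAO basis, at B3LYP-D3(BJ)/def2-SVP. The transition state is early in all four members, and on average the two forming bonds stand at 19% of their change in bond order at the transition state of the 3-nitrophenyl member.

How evenly do the two new bonds come in? The optimised structure shows lengths of 2.29 Å for C2-C4 and 2.20 Å for O6-C1, with a synchronicity of 0.99 at the transition state of the 3-nitrophenyl member. At the transition state of the 3-nitrophenyl member, C2-C4 and O6-C1 are about equally far along. Turning to the vinyl group on C2, the saddle point has lengths of 2.30 Å for C2-C4 and 2.21 Å for O6-C1 at the transition state of the vinyl member, along with a synchronicity of 0.96 at the transition state of the vinyl member. At the transition state of the vinyl member, C2-C4 and O6-C1 are about equally far along. With chlorine on the benzene ring, the computed geometry holds lengths of 2.30 Å for C2-C4 and 2.19 Å for O6-C1 at the transition state of the 2-chlorophenyl member, and beside them stands a synchronicity of 0.99 at the transition state of the 2-chlorophenyl member. O6-C1 and C2-C4 are about equally far along at the transition state of the 2-chlorophenyl member. The fluorine-bearing ring remains, with lengths of 2.31 Å for C2-C4 and 2.18 Å for O6-C1 at the transition state of the 4-fluorophenyl member and a synchronicity of 0.98 at the transition state of the 4-fluorophenyl member. At the transition state of the 4-fluorophenyl member, O6-C1 and C2-C4 are about equally far along. For this same member, on average the two forming bonds stand at 19% of their change in bond order at the transition state of the 4-fluorophenyl member.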